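`C[Si](C)(C)[N:1]=[N+:3]=[N-:7].COC(=O)[CH:2]=[CH2:5]`

A trimethylsilyl group sits on N1 of the azide `C[Si](C)(C)[N:1]=[N+:3]=[N-:7]`, and a methyl ester group sits on C2 of the alkene `COC(=O)[CH:2]=[CH2:5]`. C2 also carries one hydrogen, and C5, the other alkene carbon, is a terminal methylene carbon with two hydrogens. The step as drawn is `C[Si](C)(C)[N:1]=[N+:3]=[N-:7].COC(=O)[CH:2]=[CH2:5]>>COC(=O)[C@@H:2]1[N:1]([Si](C)(C)C)[N:3]=[N:7][CH2:5]1`. As drawn, from left to right, this step is a 1,3-dipolar cycloaddition of an azide to an alkene. On the reactant side, the azide is an open chain of three nitrogens, N1, N3 and N7, with a formal positive charge on the central atom N3 and a formal negative charge on the end atom N7. The alkene is methyl acrylate. The product is a single molecule with a five-membered ring, read round as N1, N3, N7, C5, C2: three nitrogens and two carbons, with no formal charges. Two bonds form: N1-C2 joins the silylated nitrogen to the carbon that bears the ester group, and N7-C5 joins the end nitrogen to the methylene carbon. No bond breaks outright. N1-N3 drops to a single bond, and C2-C5 drops to a single bond. In the product, N1 has three single bonds, to silicon, N3 and C2, and C2 is a stereocentre, drawn with one defined configuration. A reaction energy is the difference between the separate, relaxed molecules of the two sides; all energies are electronic energies in the gas phase; only the level of the energy changes: the geometries are those of B3LYP-D3(BJ)/def2-SVP. The reaction energy of this step is -21.2 kcal/mol at B3LYP-D3(BJ)/def2-SVP, -13.5 kcal/mol at B3LYP-D3(BJ)/def2-TZVP, a shift of +7.7 kcal/mol. For this class (636 counted steps), shifts run from +6.1 kcal/mol to +8.1 kcal/mol in eight cases of ten, with a median of +6.8 kcal/mol; this step is among those counted and lies inside that span. For a further step in this class, add 6.8 kcal/mol to the value at B3LYP-D3(BJ)/def2-SVP, and the result estimates its reaction energy at B3LYP-D3(BJ)/def2-TZVP, usually to within 1.3 kcal/mol (how far the span above reaches from its median); it is the shift's spread that the margin measures: how near either level comes to the true value is another matter. Applied to this step, the rule turns -21.2 kcal/mol into -14.4 kcal/mol (plus 6.8 kcal/mol), where B3LYP-D3(BJ)/def2-TZVP gives -13.5 kcal/mol, a gap of 0.9 kcal/mol, inside the margin.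

How often such an estimate holds was counted on some computed cases of the class; for further cases it may hold less often.

This step's reaction energy is better taken from ωB97M-V/def2-TZVP, which on the same geometries gives -23.4 kcal/mol.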